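In `C[C:1]1(C)[N:4]=[N:6][C:8](CC(F)(F)F)(CC(F)(F)F)[S:3]1>>C[C:1](C)=[S+:3][C-:8](CC(F)(F)F)CC(F)(F)F.[N:4]#[N:6]`, the bonds that have to break are C1-N4 and N6-C8. Nothing forms between atoms that were apart. The ring as drawn has five atoms: C1, N4, N6, C8 and S3. C1 carries two methyl groups, C8 carries two trifluoroethyl groups, and S3 bridges the two carbons. N4 and N6 leave as dinitrogen, and N4-N6 rises to a triple bond. C1-S3 rises to a double bond, and the right-hand side carries a formal positive charge on S3 and a formal negative charge on C8. The step drawn here, read from left to right, is a loss of dinitrogen from a 2,5-dihydro-1,3,4-thiadiazole to a reactive thiocarbonyl ylide, which goes on to a thiirane in the Barton-Kellogg olefination.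

Anyone planning this step has a plain question: what does it cost to get the nitrogen out? How high is the saddle point above the starting material, and how far does that number differ from level to level? What does the right-hand side cost in energy at each level? The saddle point and the minima on both sides were optimised at B3LYP-D3(BJ)/def2-SVP, and every other level here is a single point on those structures. Unless something else is named, an energy here is an electronic energy at B3LYP-D3(BJ)/def2-SVP in the gas phase, and a barrier is counted from the reactant at its lowest located minimum.

For the loss of nitrogen, the calculation gives a 27.9 kcal/mol barrier in electronic energy above the reactant at its lowest located minimum at B3LYP-D3(BJ)/def2-SVP in the gas phase. The step as a whole carries an 11.5 kcal/mol reaction energy in electronic energy between the separate, relaxed molecules of the two sides at B3LYP-D3(BJ)/def2-SVP in the gas phase.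

Now keep the basis set of the geometry's level and change the functional. The saddle point then stands at a 36.2 kcal/mol barrier in electronic energy above the reactant at its lowest located minimum at ωB97X-D/def2-SVP//B3LYP-D3(BJ)/def2-SVP in the gas phase. In electronic energy in the gas phase, the change from B3LYP-D3(BJ)/def2-SVP to ωB97X-D/def2-SVP//B3LYP-D3(BJ)/def2-SVP raises the barrier, counted from the reactant at its lowest located minimum, by 8.3 kcal/mol. The step as a whole now carries a 15.7 kcal/mol reaction energy in electronic energy between the separate, relaxed molecules of the two sides at ωB97X-D/def2-SVP//B3LYP-D3(BJ)/def2-SVP in the gas phase.

Next, change both the functional and the basis set. The same structures now give a 32.4 kcal/mol barrier in electronic energy above the reactant at its lowest located minimum at ωB97M-V/def2-TZVP//B3LYP-D3(BJ)/def2-SVP in the gas phase. In electronic energy in the gas phase, the change from B3LYP-D3(BJ)/def2-SVP to ωB97M-V/def2-TZVP//B3LYP-D3(BJ)/def2-SVP raises the barrier, counted from the reactant at its lowest located minimum, by 4.5 kcal/mol. For the two sides of the step, the calculation has a 7.1 kcal/mol reaction energy in electronic energy between the separate, relaxed molecules of the two sides at ωB97M-V/def2-TZVP//B3LYP-D3(BJ)/def2-SVP in the gas phase.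

The remaining level also differs in both functional and basis set. Here the saddle point stands at a 35.1 kcal/mol barrier in electronic energy above the reactant at its lowest located minimum at M06-2X/6-31G(d)//B3LYP-D3(BJ)/def2-SVP in the gas phase. The two sides of the step are separated by an 18.9 kcal/mol reaction energy in electronic energy between the separate, relaxed molecules of the two sides at M06-2X/6-31G(d)//B3LYP-D3(BJ)/def2-SVP in the gas phase. In electronic energy in the gas phase, the change from B3LYP-D3(BJ)/def2-SVP to M06-2X/6-31G(d)//B3LYP-D3(BJ)/def2-SVP raises the barrier, counted from the reactant at its lowest located minimum, by 7.2 kcal/mol.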